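In the reaction `C[C@H]1[C@H](C(F)(F)F)[C@H:8]2[N:5]=[N:7][C@@H:6]1[CH:2]=[N:4]2>>C[C@H]1[C@H](C(F)(F)F)[CH:8]=[N:4][CH:2]=[CH:6]1.[N:7]#[N:5]`, the trifluoromethyl group sits on the ring carbon bonded to C8, and the methyl group sits on the ring carbon bonded to C6. These two neighbouring carbons form one bridge between C6 and C8. Two further bridges link the same pair of bridgehead carbons: N5 and N7, joined by a double bond, and C2 and N4, joined by a double bond as well. N7 is bonded to C6 and N5 to C8, while C2 is bonded to C6 and N4 to C8. Each bridgehead carries one hydrogen.

The step drawn here, read from left to right, is a retro-Diels-Alder loss of dinitrogen from the bridged adduct of an azine and an alkene or allene.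

Two bonds break, C6-N7 and N5-C8, and N5 and N7 leave as dinitrogen, with N5-N7 rising to a triple bond. In the remaining ring, C6-C2 rises to a double bond, C8-N4 rises to a double bond, and N4-C2 drops to a single bond. That ring has six members: C6, C2, N4, C8 and the two carbons bearing the methyl and trifluoromethyl groups.

Two numbers stay open. How high does the saddle point lie above the reactant, and what energy separates the reactant from the two products? And how far does each number differ from level to level while the geometries stay as they are?

The saddle point and the minima on both sides were optimised at B3LYP-D3(BJ)/def2-SVP in the gas phase, and every other level here is a single point on those geometries. Unless the sentence names something else, read every energy as electronic energy at B3LYP-D3(BJ)/def2-SVP in the gas phase and every barrier as measured from the reactant at its lowest located minimum. For the passage from the bridged reactant to the saddle point, the calculation gives a barrier of 7.6 kcal/mol above the reactant at its lowest located minimum, in electronic energy at B3LYP-D3(BJ)/def2-SVP in the gas phase. The overall balance of the step is a reaction energy of -30.1 kcal/mol between the separate, relaxed molecules of the two sides, in electronic energy at B3LYP-D3(BJ)/def2-SVP in the gas phase.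

Two single points keep the functional of the geometry and change the basis set. The step then has a barrier of 7.5 kcal/mol above the reactant at its lowest located minimum, in electronic energy at B3LYP-D3(BJ)/6-31G(d)//B3LYP-D3(BJ)/def2-SVP in the gas phase. Its overall balance there is a reaction energy of -28.1 kcal/mol between the separate, relaxed molecules of the two sides, in electronic energy at B3LYP-D3(BJ)/6-31G(d)//B3LYP-D3(BJ)/def2-SVP in the gas phase. In electronic energy in the gas phase, the change from B3LYP-D3(BJ)/def2-SVP to B3LYP-D3(BJ)/6-31G(d)//B3LYP-D3(BJ)/def2-SVP moves the barrier, counted from the reactant at its lowest located minimum, by 0.1 kcal/mol: the two values count as about the same.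

The other basis set gives the step a barrier of 6.2 kcal/mol above the reactant at its lowest located minimum, in electronic energy at B3LYP-D3(BJ)/def2-TZVP//B3LYP-D3(BJ)/def2-SVP in the gas phase. Across the step comes a reaction energy of -36.0 kcal/mol between the separate, relaxed molecules of the two sides, in electronic energy at B3LYP-D3(BJ)/def2-TZVP//B3LYP-D3(BJ)/def2-SVP in the gas phase. In electronic energy in the gas phase, the change from B3LYP-D3(BJ)/def2-SVP to B3LYP-D3(BJ)/def2-TZVP//B3LYP-D3(BJ)/def2-SVP lowers the barrier, counted from the reactant at its lowest located minimum, by 1.4 kcal/mol.

Next stands B3LYP/6-31G(d). Here the step has a barrier of 7.3 kcal/mol above the reactant at its lowest located minimum, in electronic energy at B3LYP/6-31G(d)//B3LYP-D3(BJ)/def2-SVP in the gas phase. Its balance is a reaction energy of -33.6 kcal/mol between the separate, relaxed molecules of the two sides, in electronic energy at B3LYP/6-31G(d)//B3LYP-D3(BJ)/def2-SVP in the gas phase. In electronic energy in the gas phase, the change from B3LYP-D3(BJ)/def2-SVP to B3LYP/6-31G(d)//B3LYP-D3(BJ)/def2-SVP moves the barrier, counted from the reactant at its lowest located minimum, by 0.3 kcal/mol: the two values count as about the same.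

Two other functionals remain, each with its own basis set. The saddle point carries a barrier of 9.8 kcal/mol above the reactant at its lowest located minimum, in electronic energy at M06-2X/6-311+G(d,p)//B3LYP-D3(BJ)/def2-SVP in the gas phase. The two sides of the step stand at a reaction energy of -33.8 kcal/mol between the separate, relaxed molecules of the two sides, in electronic energy at M06-2X/6-311+G(d,p)//B3LYP-D3(BJ)/def2-SVP in the gas phase. In electronic energy in the gas phase, the change from B3LYP-D3(BJ)/def2-SVP to M06-2X/6-311+G(d,p)//B3LYP-D3(BJ)/def2-SVP raises the barrier, counted from the reactant at its lowest located minimum, by 2.2 kcal/mol.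

The final single point assigns the step a barrier of 11.4 kcal/mol above the reactant at its lowest located minimum, in electronic energy at PBE0-D3(BJ)/def2-SVP//B3LYP-D3(BJ)/def2-SVP in the gas phase. Its balance comes out as a reaction energy of -21.8 kcal/mol between the separate, relaxed molecules of the two sides, in electronic energy at PBE0-D3(BJ)/def2-SVP//B3LYP-D3(BJ)/def2-SVP in the gas phase. In electronic energy in the gas phase, the change from B3LYP-D3(BJ)/def2-SVP to PBE0-D3(BJ)/def2-SVP//B3LYP-D3(BJ)/def2-SVP raises the barrier, counted from the reactant at its lowest located minimum, by 3.8 kcal/mol.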